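In `N#C[CH-:9][NH+:3]=[CH2:2].C[CH3:4]>>C[CH2:4][CH2:2][NH:3][CH2:9]C#N`, a cyano group sits on C9, the carbon that carries the formal negative charge, and C9 is bonded to N3, which carries the formal positive charge and one hydrogen. The bonds that change in this step: a carbon-carbon bond forms, a carbon-hydrogen bond forms, a carbon-hydrogen bond breaks and a carbon-nitrogen double bond becomes a single bond; the members of its class, steps that start from two molecules, drawn from a public data set and recomputed here, share this pattern. Of a structure only the changing bonds, and which of them have an atom in common, decide on membership; 9 non-hydrogen atoms is the largest member's size. The cyano-bearing reactant is neutral overall: C9, N3 and C2 form an open chain with the cyano group at one end and a methylene end, C2, at the other. C2 is doubly bonded to N3, and C9 bears one hydrogen beside the cyano group. The second reactant is ethane, and C4 is one of its two carbons, bearing a methyl group and three hydrogens, H4 among them. H4 passes from C4 to C9: C4-H4 breaks and C9-H4 forms. C2 and C4 belong to separate molecules in the reactants; they are joined as C2-C4 forms, and C2-N3 drops to a single bond. Two molecules become one. The product is an open-chain secondary amine without formal charges: N3 now bears a propyl group, whose chain runs through C2 and C4, and a cyanomethyl group, in which C9 bears two hydrogens. Gas phase, electronic energies, barriers from the separated molecules; the geometries come from B3LYP-D3(BJ)/def2-SVP. -1.3 kcal/mol: by so much this step's barrier moves from M06-2X/def2-TZVP, 42.4 kcal/mol, to ωB97M-V/def2-TZVP, 41.1 kcal/mol. Of its class 54 steps are computed alike: for them that move has a median of -1.4 kcal/mol, and eight of ten lie between -2.1 kcal/mol and -0.5 kcal/mol: this step lies inside that span. With the median of the class added, the barrier at M06-2X/def2-TZVP met the one at ωB97M-V/def2-TZVP within 0.9 kcal/mol in eight of ten or more of the counted steps; the same sum and allowance serve for a next step computed alike. For this step the sum of 42.4 kcal/mol and the median is 41.0 kcal/mol; the barrier at ωB97M-V/def2-TZVP is 41.1 kcal/mol, 0.1 kcal/mol away, within the allowance; without the median the distance is 1.3 kcal/mol. This step is itself among the 54 steps counted.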